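`C[C:9]1=[CH:10][CH2:5][C:6](C2CCCC2)=[CH:3][CH2:8]1`

A methyl group on C9 and a cyclopentyl group on C6 sit on the ring of the diene, next to the reacting carbons C8 and C5: `C[C:9]1=[CH:10][CH2:5][C:6](C2CCCC2)=[CH:3][CH2:8]1>>C[c:9]1[cH:10][cH:5][c:6](C2CCCC2)[cH:3][cH:8]1.[H][H]`. The step drawn here, read from left to right, is a loss of dihydrogen from a cyclohexa-1,4-diene to an arene. C5 and C8 are the two methylene carbons of the six-membered ring, with three ring bonds between them along either side. C5 is bonded to C6 and to C10, which bears one hydrogen; C8 is bonded to C9 and to C3, which also bears one hydrogen. Of the two hydrogens on each methylene carbon, H5 on C5 and H8 on C8 are the ones that react. The H5-C5 and C8-H8 bonds break, and the H5-H8 bond forms, which gives dihydrogen as the second product. In the diene, C10-C9 and C3-C6 are drawn double, and the other four ring bonds are drawn single. C5-C10, C5-C6, C9-C8 and C8-C3 gain double-bond character, and C10-C9 and C3-C6 lose double-bond character. As its zero a barrier has the reactant at its lowest located minimum; every structure stays as optimised in the gas phase; a solvent model changes the energy alone; the level is B3LYP-D3(BJ)/def2-SVP throughout, and the kind of energy is electronic. The barrier of this step is 46.5 kcal/mol in the gas phase, 46.2 kcal/mol in a conductor-like polarizable continuum model of toluene: a change of -0.3 kcal/mol. In the class as counted, 117 steps, the barrier shifts by a median of -0.2 kcal/mol, in eight of ten steps by -0.3 kcal/mol to -0.1 kcal/mol; this step is one of the counted; it lies at the lower edge of that span. Should a further step of the class come up, the estimate of the barrier in the conductor-like model of toluene is the value in the gas phase less 0.2 kcal/mol, in most cases within 0.1 kcal/mol, the farthest that the span runs from its median; such a margin leaves the continuum model's own error aside. On the present step 46.5 kcal/mol less 0.2 kcal/mol comes out at 46.3 kcal/mol; computed in the conductor-like model of toluene, the barrier is 46.2 kcal/mol; the two lie 0.1 kcal/mol apart, inside the margin; the barrier in the gas phase, left as it is, lies 0.3 kcal/mol from the value computed in the conductor-like model of toluene.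

How often such an estimate holds was counted on some computed cases of the class; for further cases it may hold less often.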